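For the step `C=C=[CH:6][NH:8]/[CH:3]=[N:2]/C>>[H]/[N:8]=[CH:3]/[N:2](C)[CH:6]=C=C`, which bonds change, and what barrier does the calculation give for it by two routes?

The reactant is an amidine with an allene chain on one nitrogen: C6, the end of the chain with one hydrogen, is bonded to N8; N8 bears one hydrogen and is joined to C3 by a single bond; C3 bears one hydrogen and is double-bonded to N2; and N2 carries a methyl group.

What changes in this step is this: a carbon-nitrogen bond forms, a carbon-nitrogen bond breaks, a carbon-nitrogen single bond becomes a double bond and a carbon-nitrogen double bond becomes a single bond; the class of this step holds steps that start from one molecule, taken from two public data sets and computed anew, that share one pattern of such changes with it. Of a structure only the changing bonds, and which of them have an atom in common, decide on membership; 9 non-hydrogen atoms is the largest member's size.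

The reacting atoms are C6, N8, C3 and N2. Beyond C6 the chain holds two further carbons, the central carbon of the allene and a methylene end. The chain moves from one nitrogen of the amidine to the other: the N8-C6 bond breaks and the C6-N2 bond forms in the same step. N8-C3 rises to a double bond, and C3-N2 drops to a single bond. At the saddle point the reacting atoms form a ring of four atoms. Reactant and product are isomers, and the product is again an amidine: N2 has three single bonds, to the methyl group, C3 and C6, while N8 has only its hydrogen and C3 as neighbours.

Counted from the minimum at the reactant end of the path: electronic energies, gas phase, geometries from B3LYP-D3(BJ)/def2-SVP throughout. The barrier of this step: 69.9 kcal/mol at M06-2X/def2-TZVP; 67.9 kcal/mol at ωB97M-V/def2-TZVP; the move, -2.0 kcal/mol. For that change the class's median is -1.7 kcal/mol over 83 steps computed alike; eight of ten lie between -2.7 kcal/mol and -1.2 kcal/mol; this step lies inside that span. Take the barrier at M06-2X/def2-TZVP of a next step computed alike and add the median of its class; the barrier at ωB97M-V/def2-TZVP should lie within 1.0 kcal/mol of that: eight of ten or more of the counted steps lay inside. With nothing added this step's barrier at M06-2X/def2-TZVP lies 2.0 kcal/mol from the one at ωB97M-V/def2-TZVP; the class's median brings it to 68.2 kcal/mol, which is 0.3 kcal/mol off: within the allowance. This step is one of the 83 steps counted.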